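The bonds to be made and broken come first, read from the reaction as drawn: `C=CC[N+:3](=[CH2:6])[O-:8].C[C:1]#[CH:2]>>C=CC[N:3]1[CH2:6][CH:2]=[C:1](C)[O:8]1`. As drawn, from left to right, this step is a 1,3-dipolar cycloaddition of a nitrone to an alkyne. C6-C2 and O8-C1 are the new bonds on the product side, and no bond between two atoms is gone outright. C6-N3 drops to a single bond. C2-C1 is a triple bond on the reactant side and a double bond on the product side. The nitrone `C=CC[N+:3](=[CH2:6])[O-:8]` has a methylene end at C6, and its N3 carries the positive charge and an allyl group, while its O8 carries the negative charge. The alkyne is propyne, `[CH:2]#[C:1]C`, with a methyl group on C1 and a hydrogen on C2. The product `C=CC[N:3]1[CH2:6][CH:2]=[C:1](C)[O:8]1` is one molecule with a ring of five atoms. That ring runs N3, C6, C2, C1, O8 and back to N3. N3 and O8 carry no formal charge on the product side. Reaction energies are differences between the separate, relaxed molecules of the two sides; the geometries come from B3LYP-D3(BJ)/def2-SVP and stay the same at both levels; the energies are electronic, in the gas phase. This step's reaction energy reads -46.4 kcal/mol at B3LYP/def2-SVP and -51.6 kcal/mol at B3LYP-D3(BJ)/def2-SVP, a shift of -5.2 kcal/mol. Over 416 counted steps of this class, shifts run from -8.7 kcal/mol to -5.4 kcal/mol in eight cases of ten, with a median of -6.9 kcal/mol; this step is among those counted and lies over that span. As to a further step of the class, take 6.9 kcal/mol off the value at B3LYP/def2-SVP, and the result estimates its reaction energy at B3LYP-D3(BJ)/def2-SVP, with a margin of 1.8 kcal/mol, as far as that span reaches from the median; such a margin covers the move from one level to the other and says nothing of the error left at the second. This step by the rule: -46.4 kcal/mol less 6.9 kcal/mol comes to -53.3 kcal/mol; the value computed at B3LYP-D3(BJ)/def2-SVP is -51.6 kcal/mol, 1.7 kcal/mol away, inside the margin; a step beyond the span's end nearer the median can still lie inside the margin, which is the span's longer side.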